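Question: for the addition of dihydrogen to the vinyl aziridine in `C[C:3](=[CH2:5])[C:2]1(N)C[N:7]1C.[H][H]>>C[C:3]([CH3:5])=[C:2](N)C[NH:7]C`, what would be forecast from the structures alone for the barrier, for two bond lengths at the saddle point and for the position of the transition state, and what does the calculation give?

The forecaster could see the drawn structures, the bonds that change, and the method and medium of the calculation. It could see no energy, no distance and no bond order. The reactants are `[CH2:5]=[C:3](C)[C:2]1(N)C[N:7]1C` and `[H][H]`, and the single product is `C[NH:7]C[C:2](N)=[C:3](C)[CH3:5]`. In the reactant N7 and C2 are members of a three-membered ring, C2 bears an amino group, and C3 is joined to the methylene carbon C5 by a double bond. Between reactant and product C5-Ha forms, N7-Hb forms, Hb-Ha breaks and N7-C2 breaks. In the product the double bond is drawn at C2-C3, and C5 is part of a methyl group. The reacting atoms make a ring of six at the saddle point.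

The forecaster pictured the step as a transfer of both hydrogen atoms in a six-membered arrangement. It reasoned that opening the small ring would help the reaction. The forecaster thought that the lone pair on the ring nitrogen would be well placed to attack one hydrogen and to polarise the dihydrogen molecule. It reasoned that the amino group and the methyl group would support the emerging alkene and some positive character at the ring carbon. Against this, the forecaster argued that the bond in dihydrogen would be hard to break and that delivery to two distant atoms would be geometrically demanding. From this balance it expected a barrier that would be high without being extreme. The forecaster expected the bond between the two hydrogen atoms to be clearly stretched at the saddle point, and it expected the new bond to nitrogen to be still long. The forecaster judged bond making and bond breaking to be about equally advanced, so it guessed a central transition state.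

Now the calculation, geometry before energy. The saddle point shows 1.91 Å for C5-Ha and 1.37 Å for N7-Hb and 0.98 Å for Hb-Ha and 2.25 Å for N7-C2 at the transition state. For what comes next, by bond order is meant the Wiberg bond order in the IAO basis, by charge the IAO charge, at B3LYP-D3(BJ)/def2-SVP on the data set's geometries. On how far the bonds have changed: N7-C2 has made 75% of its change in bond order at the transition state, and C5-Ha has made 25% of its change in bond order. For the pair that shares Hb, Hb-Ha and N7-Hb are about equally far along at the transition state. Over the whole set, the four forming and breaking bonds have made 50% of their change in bond order on average at the transition state. By these bond orders, bond breaking is on the whole further along than bond making, whereas the forecaster had judged them about equally advanced. The polarisation of the dihydrogen unit appears as 0.12 e on Hb and -0.19 e on Ha.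

For the energies, barriers are counted from the separate reactants, each as the data set optimised it on its own; unless something else is named they are given in electronic energy, in the gas phase, at B3LYP-D3/TZVP. Bond orders and charges are ours, at B3LYP-D3(BJ)/def2-SVP on the geometries of the RGD1 data set; the energies are that set's own, at B3LYP-D3/TZVP; the set assigned the saddle point to this reaction with a trained classifier, and it reports no path followed from it at a DFT level. The calculation gives a barrier in electronic energy at B3LYP-D3/TZVP in the gas phase (above the separate reactants, each as the data set optimised it on its own) that comes to 40.0 kcal/mol. For the two sides it gives a reaction energy in electronic energy at B3LYP-D3/TZVP in the gas phase (between the molecules of the two sides, each as the data set optimised it on its own) that comes to -50.1 kcal/mol. For the way back it gives a 90.1 kcal/mol reverse barrier in electronic energy at B3LYP-D3/TZVP in the gas phase (above the product as the data set optimised it on its own).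

The verdicts come item by item. On the barrier: the blind forecast of 39.0 kcal/mol for the barrier in electronic energy at B3LYP-D3/TZVP in the gas phase (above the separate reactants, each as the data set optimised it on its own) lies 1.0 kcal/mol under the calculated value and counts as a hit. On the bond to nitrogen: the blind forecast of 1.45 Å for N7-Hb at the transition state is 0.08 Å longer than the calculated value and counts as a hit. On the bond in dihydrogen: the forecast of 1.00 Å for Hb-Ha is 0.02 Å longer than the calculated value and counts as a hit. On the position of the saddle point: the blind forecast that the transition state would be central holds: the transition state is central.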